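Here is the reaction, and your job today is to list its bonds by atom label: `Br[C:3]#[N+:4][O-:2].CC(C)OC(=O)[CH:9]=[CH2:8]>>CC(C)OC(=O)[C@H:9]1[C:3](Br)=[N:4][O:2][CH2:8]1`. Two bonds have to form, C3-C9 and O2-C8. What has to give way to make room for them? C9-C8 drops to a single bond, and C3-N4 is drawn triple on the left and double on the right. O2-N4 is drawn single on both sides. Nothing is drawn as breaking: every atom of both partners stands in the product.

Now read the left side with care. Bromine stands on C3, C3 is bonded to N4, and N4 carries O2, with a formal plus on N4 and a formal minus on O2. In the other partner the ester group stands on C9, and C8 is the methylene end of the double bond. The ester oxygen carries an isopropyl group, and neither that group nor the carbonyl appears among the bonds that change. Which end takes which? C3 takes C9, the carbon with the ester group, and O2 takes C8. Follow the product round and you meet C9, C3, N4, O2, C8 and then C9 again: a ring of five atoms. Bromine stays on C3, and the formal charges are gone from the drawing. C9 now bears the ester group, one hydrogen and two ring neighbours, so it is a stereocentre, drawn in one configuration.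

What about the saddle point? There the reacting atoms form a ring of five atoms, and the ester carbonyl group is s-cis to the reacting C9-C8 double bond. How high is that saddle point?

No structure was relaxed in a solvent: each number there rests on single points at the gas-phase geometries and is set against the gas phase; energies are electronic, at B3LYP-D3(BJ)/def2-SVP, the barrier counted from the complex of the two partners; 0.5 kcal/mol or less counts as about the same. For this step the calculation gives a barrier of 9.0 kcal/mol in the gas phase. Keep in view the five atoms C3, N4, O2, C8 and C9. With the conductor-like model, acetonitrile raises the barrier by 1.5 kcal/mol; toluene raises it by 0.8 kcal/mol. With SMD, acetonitrile raises the barrier by 0.9 kcal/mol; toluene raises it by 0.5 kcal/mol: the second counts as about the same as in the gas phase. Between the conductor-like model and SMD the barrier differs most for acetonitrile: by 0.6 kcal/mol, SMD's being the lower. The charges are IAO charges. The labelled atoms are C3, N4 and O2 of the bromine-bearing chain and C9 and C8 of the double bond next to the ester group; at them C3-C9 and O2-C8 form, C9-C8 drops to a single bond, C3-N4 is drawn triple on the left and double on the right, and O2-N4 is drawn single on both sides. Signs aside, the labelled atoms bear 0.25 e less charge at the transition state than at the reactant end of the path. Of every 100 steps computed alike whose labelled atoms bear over 0.10 e less charge, signs aside, at the transition state, acetonitrile in the conductor-like model lowers the barrier in 31, leaves it about the same in 35 and raises it in 34: this step is one of the 34 with the higher barrier; in SMD acetonitrile raises this step's barrier.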